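Start with what the drawing gives a synthetic chemist. The ring in `C1COC([c:8]2[n:4][n:3][cH:6][n:5][n:9]2)O1` has six members, four nitrogens and two carbons. C8 carries a dioxolane ring, a five-membered ring with two oxygens, attached through the carbon between those oxygens. C6, across the ring, carries a plain hydrogen. In `C[C:7]#[CH:10]`, C7 of the triple bond carries a methyl group and C10 carries a hydrogen. So neither partner has two matching ends.

The step as drawn is `C1COC([c:8]2[n:4][n:3][cH:6][n:5][n:9]2)O1.C[C:7]#[CH:10]>>C[C:7]1=[CH:10][C@:8]2(C3OCCO3)[N:4]=[N:3][C@H:6]1[N:5]=[N:9]2`.

The step drawn here, read from left to right, is a Diels-Alder reaction of an azine with an alkyne.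

Two bonds form, C6-C7 and C8-C10. The hydrogen-bearing ring carbon meets the methyl-bearing alkyne carbon, and the dioxolane-bearing ring carbon meets the alkyne carbon with the hydrogen. In the product, three bridges of two atoms each link C6 and C8: C7-C10, N3-N4 and N5-N9, all drawn as double bonds. All four nitrogens remain in the drawn product.

How high is the barrier to this bicycle, and how much does the figure depend on the level used? How large is the reaction energy at each level? The saddle point and the minima on both sides were optimised at B3LYP-D3(BJ)/def2-SVP, and every other level here is a single point on those geometries. For the energies, what follows is electronic energy at B3LYP-D3(BJ)/def2-SVP in the gas phase, with each barrier counted from the separated molecules, wherever nothing else is named.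

The optimised saddle point stands at a 10.9 kcal/mol barrier in electronic energy above the separated molecules at B3LYP-D3(BJ)/def2-SVP in the gas phase. The first single point on the same structures gives a 19.4 kcal/mol barrier in electronic energy above the separated molecules at B3LYP/def2-SVP//B3LYP-D3(BJ)/def2-SVP in the gas phase. Next in line comes an 11.4 kcal/mol barrier in electronic energy above the separated molecules at M06-2X/6-31G(d)//B3LYP-D3(BJ)/def2-SVP in the gas phase. The same saddle point then carries a 13.5 kcal/mol barrier in electronic energy above the separated molecules at M06-2X/6-311+G(d,p)//B3LYP-D3(BJ)/def2-SVP in the gas phase. The last single point gives a 15.5 kcal/mol barrier in electronic energy above the separated molecules at M06-2X/def2-TZVP//B3LYP-D3(BJ)/def2-SVP in the gas phase.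

Now the far end of the step, the bridged product. The calculation has a reaction energy of -41.2 kcal/mol in electronic energy between the separate, relaxed molecules of the two sides at B3LYP-D3(BJ)/def2-SVP in the gas phase. The first single point comes out with a reaction energy of -33.1 kcal/mol in electronic energy between the separate, relaxed molecules of the two sides at B3LYP/def2-SVP//B3LYP-D3(BJ)/def2-SVP in the gas phase. After it stands a reaction energy of -44.7 kcal/mol in electronic energy between the separate, relaxed molecules of the two sides at M06-2X/6-31G(d)//B3LYP-D3(BJ)/def2-SVP in the gas phase. Then comes a reaction energy of -40.3 kcal/mol in electronic energy between the separate, relaxed molecules of the two sides at M06-2X/6-311+G(d,p)//B3LYP-D3(BJ)/def2-SVP in the gas phase. The series closes with a reaction energy of -38.0 kcal/mol in electronic energy between the separate, relaxed molecules of the two sides at M06-2X/def2-TZVP//B3LYP-D3(BJ)/def2-SVP in the gas phase.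

What are the shifts in the barrier against the level of the geometry? The dispersion term comes first: at B3LYP-D3(BJ)/def2-SVP, in electronic energy, the D3(BJ) dispersion term lowers the barrier, counted from the separated molecules, by 8.5 kcal/mol. For the next single point, from B3LYP-D3(BJ)/def2-SVP to M06-2X/6-31G(d)//B3LYP-D3(BJ)/def2-SVP the barrier, counted from the separated molecules, moves by 0.5 kcal/mol: the two values count as about the same; both barriers are in electronic energy in the gas phase. Then, from B3LYP-D3(BJ)/def2-SVP to M06-2X/6-311+G(d,p)//B3LYP-D3(BJ)/def2-SVP the barrier, counted from the separated molecules, rises by 2.6 kcal/mol; both barriers are in electronic energy in the gas phase. And for the last one, from B3LYP-D3(BJ)/def2-SVP to M06-2X/def2-TZVP//B3LYP-D3(BJ)/def2-SVP the barrier, counted from the separated molecules, rises by 4.6 kcal/mol; both barriers are in electronic energy in the gas phase.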